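`COc1ccc(CC[S@@H+:1][SiH2-:8])cc1`

Start at S1 in the structure on the left, class. This sulfur carries a formal plus charge, the hydrogen H1 and a two-carbon chain that ends in a benzene ring with a methoxy group para to the chain. Its other neighbour is Si8, a silicon with a formal minus charge and two hydrogens of its own.

Here is the step: `COc1ccc(CC[S@@H+:1][SiH2-:8])cc1>>COc1ccc(CC[S:1][SiH3:8])cc1`. What do the labels tell you? S1-H1 breaks and Si8-H1 forms, and the formal charges on S1 and Si8 are gone in the product.

The step drawn here, read from left to right, is a shift of a hydrogen from sulfur to silicon in the Lewis adduct of a silylene with a single thiol molecule, the second half of the insertion into the S-H bond, computed in the gas phase.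

The saddle point and the minima on both sides were optimised at B3LYP-D3(BJ)/def2-SVP, and every other level you meet today is a single point on those geometries. So you have two questions to keep in mind. How high is the barrier at each level? And how far does each number stand from the one at the geometry's own level?

What follows is electronic energy at B3LYP-D3(BJ)/def2-SVP in the gas phase, with each barrier counted from the reactant at its lowest located minimum, wherever nothing else is named. On that footing, the calculation finds a 17.9 kcal/mol barrier at B3LYP-D3(BJ)/def2-SVP in the gas phase, in electronic energy, above the reactant at its lowest located minimum.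

What do the single points give? Take them in turn. The opening entry is a 20.6 kcal/mol barrier at B3LYP/6-31G(d)//B3LYP-D3(BJ)/def2-SVP in the gas phase, in electronic energy, above the reactant at its lowest located minimum. Beside it stands a 20.2 kcal/mol barrier at B3LYP-D3(BJ)/6-31G(d)//B3LYP-D3(BJ)/def2-SVP in the gas phase, in electronic energy, above the reactant at its lowest located minimum. Then comes a 20.0 kcal/mol barrier at ωB97X-D/6-311+G(d,p)//B3LYP-D3(BJ)/def2-SVP in the gas phase, in electronic energy, above the reactant at its lowest located minimum. Next in line is a 20.8 kcal/mol barrier at M06-2X/def2-TZVP//B3LYP-D3(BJ)/def2-SVP in the gas phase, in electronic energy, above the reactant at its lowest located minimum. The last of the five is a 19.4 kcal/mol barrier at PBE0-D3(BJ)/def2-TZVP//B3LYP-D3(BJ)/def2-SVP in the gas phase, in electronic energy, above the reactant at its lowest located minimum.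

Now look at the two ends of the step. What separates reactant and product? The geometry's own level has a reaction energy of -41.9 kcal/mol at B3LYP-D3(BJ)/def2-SVP in the gas phase, in electronic energy, between the reactant and the product, each at its lowest located minimum. The single points start with a reaction energy of -42.4 kcal/mol at B3LYP/6-31G(d)//B3LYP-D3(BJ)/def2-SVP in the gas phase, in electronic energy, between the reactant and the product, each at its lowest located minimum. Beside it you have a reaction energy of -43.0 kcal/mol at B3LYP-D3(BJ)/6-31G(d)//B3LYP-D3(BJ)/def2-SVP in the gas phase, in electronic energy, between the reactant and the product, each at its lowest located minimum. Then you reach a reaction energy of -44.6 kcal/mol at ωB97X-D/6-311+G(d,p)//B3LYP-D3(BJ)/def2-SVP in the gas phase, in electronic energy, between the reactant and the product, each at its lowest located minimum. After that stands a reaction energy of -44.3 kcal/mol at M06-2X/def2-TZVP//B3LYP-D3(BJ)/def2-SVP in the gas phase, in electronic energy, between the reactant and the product, each at its lowest located minimum. The closing entry is a reaction energy of -42.2 kcal/mol at PBE0-D3(BJ)/def2-TZVP//B3LYP-D3(BJ)/def2-SVP in the gas phase, in electronic energy, between the reactant and the product, each at its lowest located minimum.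

Back to the barrier, then, and to your second question, with the levels in the same order. Opening the series, in electronic energy in the gas phase, the change from B3LYP-D3(BJ)/def2-SVP to B3LYP/6-31G(d)//B3LYP-D3(BJ)/def2-SVP raises the barrier, counted from the reactant at its lowest located minimum, by 2.7 kcal/mol. Next, in electronic energy in the gas phase, the change from B3LYP-D3(BJ)/def2-SVP to B3LYP-D3(BJ)/6-31G(d)//B3LYP-D3(BJ)/def2-SVP raises the barrier, counted from the reactant at its lowest located minimum, by 2.3 kcal/mol. Third in the series, in electronic energy in the gas phase, the change from B3LYP-D3(BJ)/def2-SVP to ωB97X-D/6-311+G(d,p)//B3LYP-D3(BJ)/def2-SVP raises the barrier, counted from the reactant at its lowest located minimum, by 2.1 kcal/mol. Fourth, in electronic energy in the gas phase, the change from B3LYP-D3(BJ)/def2-SVP to M06-2X/def2-TZVP//B3LYP-D3(BJ)/def2-SVP raises the barrier, counted from the reactant at its lowest located minimum, by 2.9 kcal/mol. And for the final level, in electronic energy in the gas phase, the change from B3LYP-D3(BJ)/def2-SVP to PBE0-D3(BJ)/def2-TZVP//B3LYP-D3(BJ)/def2-SVP raises the barrier, counted from the reactant at its lowest located minimum, by 1.5 kcal/mol.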